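I start with what the forecaster could see. It had the drawn structures, the list of bonds that change, and the question. It had no energy, no length, no bond order.

So I look at the same drawing. The reactant is `C[C:6](=O)/[C:5](O)=[C:9](/C)[O:1]O`. The acetyl carbon C6 sits on C5. C5 carries a hydroxyl group and is doubly bonded to C9. C9 carries a methyl group and the hydroperoxy oxygen O1. The products are `C[C:9]#[C:5]O` and `C[C:6](=O)[O:1]O`. I read the changes off. C6-O1 forms. C5-C6 breaks. C9-O1 breaks. The acetyl group moves from carbon to oxygen, and the two carbons left over become the alkyne. The oxygen-oxygen bond is drawn the same on both sides. The reacting atoms C6, C5, C9 and O1 form a ring of four atoms at the transition state.

Now the forecaster's line of thought. The forecaster reasoned that a closed cycle of four atoms would give poor overlap between the forming and the breaking bonds. It reasoned that the hydroxyl group on C5 and the methyl group on C9 would do little to help the developing triple bond. The forecaster thought that the conjugation of the reactant would be destroyed, and that the hydroxyalkyne would be an unstable product. The forecaster concluded that the barrier should be high. The forecaster argued that such a step should have a transition state resembling the products, with both breaking bonds stretched. It expected C5-C6 to be stretched the most, since the forecaster thought the carbon-carbon bond would have to lengthen a great deal before its electron pair could become the third bond of C5-C9. It expected C9-O1 to be stretched less, since the forecaster thought a carbon-oxygen bond would break from a shorter starting distance.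

That is the forecast. Now the geometry, bond by bond.

I take the carbon-carbon bond. The optimised reactant has C5-C6 measuring 1.47 Å at the reactant end of the path. At the saddle point I find C5-C6 measuring 1.64 Å at the transition state. On this distance, the forecast of 2.05 Å for C5-C6 came out 0.41 Å too long.

Next the carbon-oxygen bond that is given up. It starts with C9-O1 measuring 1.34 Å at the reactant end of the path. The saddle point shows C9-O1 measuring 2.19 Å at the transition state. The forecast of 1.85 Å for C9-O1 came out 0.34 Å too short.

The new bond completes the ring. The calculation has C6-O1 measuring 1.56 Å, and the path ends with C6-O1 measuring 1.34 Å at the product end of the path.

Lengths are one measure. I want to know how far each bond has come. A word on definitions: charges are IAO charges and bond orders are Wiberg bond orders in the IAO basis, at B3LYP-D3(BJ)/def2-SVP. Then C9-O1 has made 82% of its change in bond order at the transition state. For the new bond, C6-O1 has made 61% of its change in bond order. For the carbon-carbon bond, C5-C6 has made 37% of its change in bond order. I set the two breaking bonds side by side: the bond order of C5-C6 at the transition state, 0.70, is larger than that of C9-O1, 0.21. The alkyne bond in the making shows a bond order of 1.92 for C5-C9 at the transition state. Over the whole ring, the three forming and breaking bonds have made 60% of their change in bond order on average. Where does that place the saddle point on the path? The blind forecast that the transition state would be late holds: the saddle point is late.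

Last, the energies. The convention comes before any value: the level is ωB97M-V/def2-TZVP//B3LYP-D3(BJ)/def2-SVP in the gas phase and the energies are given in electronic energy, unless something else is named; a barrier is counted from the minimum at the reactant end of the path. Between the two ends I get a reaction energy in electronic energy between the minima at the two ends of the path at ωB97M-V/def2-TZVP//B3LYP-D3(BJ)/def2-SVP in the gas phase that comes to 22.0 kcal/mol. How high is the climb? The computed path has a barrier of 72.4 kcal/mol in electronic energy above the minimum at the reactant end of the path at ωB97M-V/def2-TZVP//B3LYP-D3(BJ)/def2-SVP in the gas phase. Regarding that height, the blind forecast of 45.0 kcal/mol for the barrier in electronic energy above the minimum at the reactant end of the path at ωB97M-V/def2-TZVP//B3LYP-D3(BJ)/def2-SVP in the gas phase came out 27.4 kcal/mol too low.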